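In the substrate and the phthalimide oxyl of `n1c([C@@H](C)O[C@H]2CC[C@]3([CH2:5]CC(C)(C)CO3)CC2)onc1-c1ccc(CS(=O)(C)=O)c(F)c1.O=C1[N:7]([O:4])C(c2c1cccc2)=O>>CS(=O)(Cc1c(F)cc(-c2noc(n2)[C@H](O[C@H]2CC[C@@]3(CC2)[CH:5]CC(C)(CO3)C)C)cc1)=O.C1(c2ccccc2C(=O)[N:7]1[OH:4])=O`, the spiro carbon belongs to two six-membered rings, and one of these rings holds an oxygen atom. C5 lies in that oxygen ring and bears H5 and a second hydrogen. C5 is bonded to the spiro carbon, which carries the ring oxygen, and to a methylene carbon that adjoins a carbon with two methyl groups. O4 sits on N7, and N7 stands between two carbonyl groups. Between reactants and products, H5-O4 forms and C5-H5 breaks. This is a hydrogen atom transfer to the phthalimide N-oxyl radical.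

The forecaster had the drawings, the bonds that change, the method and what was asked, and no number. The forecaster reasoned that C5 was not activated by an attached heteroatom or pi system. The forecaster argued that the ring oxygen sat one carbon too far from C5 to stabilise the new radical by lone-pair donation. The forecaster assumed that the oxygen-hydrogen bond of the hydroxy imide was weaker than the carbon-hydrogen bond lost, so the step should be uphill. The barrier should exceed that climb in energy. The forecaster thought that loss of zero-point energy and tightening of the two partners would roughly offset each other in the free energy. A late transition state was expected for an uphill step, with H5 closer to O4 than to C5. C5-H5 should be stretched from its normal length, and H5-O4 should stay longer than the finished bond.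

The calculated geometry shows 1.23 Å for H5-O4 and 1.32 Å for C5-H5 at the saddle. The forecast of 1.20 Å for H5-O4 turned out 0.03 Å too short. Turning to the bond between carbon and hydrogen, the guess of 1.32 Å for C5-H5 turned out right to the printed digit. Two reference lengths belong beside these: C5-H5 at 1.09 Å at the reactant end of the path and H5-O4 at 0.98 Å at the end of the path. For the neighbouring bond to N7, the calculation finds N7-O4 measuring 1.25 Å at the path's start, N7-O4 at 1.33 Å at the transition state and N7-O4 at 1.37 Å at the product end of the path.

How high does the step stand? Counting starts at the complex of both partners, with gas-phase free energy (298 K and 1 atm, low modes after Grimme). The origin of the energies and geometries is a neural network potential named OrbMol v2. The potential imitates ωB97M-V with def2-TZVPD. Electronic energies were corrected by a small network taught on similar steps at the potential's target DFT level. The hydrogen transfer costs a 19.5 kcal/mol barrier. As to that height, the blind guess of 18.0 kcal/mol for the barrier was 1.5 kcal/mol too low. Next comes a 12.6 kcal/mol reaction energy from the first minimum to the last, the products lying together as one complex. The start is one located arrangement of the partners, in one conformer, which need not be the lowest. The correction enters the electronic energy only, and the thermal terms are the potential's own.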